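Problem as set: for the rearrangement `O[CH:2]1[O:6]O[C:1]12C[O:7]2>>O[CH:2]1[O:7]C[C:1]12O[O:6]2`, how high is the barrier, and how long are the four changing carbon-oxygen bonds C1-O6, C2-O7, C1-O7 and C2-O6 at the transition state? Convention for the answer: the level is B3LYP-D3/TZVP in the gas phase and the energies are given in electronic energy, unless something else is named; a barrier is counted from the reactant as the data set optimised it on its own. The energies are the RGD1 data set's own, at B3LYP-D3/TZVP; the set assigned the saddle point to this reaction with a trained classifier and reports no path followed from it at a DFT level; bond orders and charges are ours, at B3LYP-D3(BJ)/def2-SVP on the data set's geometries.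

Solution, beginning with the drawings. The reactant `O[CH:2]1[O:6]O[C:1]12C[O:7]2` has a four-membered ring holding C1, C2 and the two peroxide oxygens, one of which is O6. C1 is also a spiro centre: it shares a three-membered ring with a methylene carbon and O7. C2 carries the hydroxyl group. In the product `O[CH:2]1[O:7]C[C:1]12O[O:6]2` the spiro centre is still C1, but now the three-membered ring holds C1 and the two peroxide oxygens, and the four-membered ring holds C1, the methylene carbon, O7 and C2. Comparing the two drawings, C1-O6 forms and C2-O7 forms, while C1-O7 breaks and C2-O6 breaks. The two oxygens swap carbons on either side of the bond that joins C1 and C2, so the reacting atoms C1, O6, C2 and O7 make a ring of four.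

What does one guess with no computer? The forecaster pictured both oxygens bridging the two carbons at the saddle point, each partly bonded to both. The forecaster reasoned that the hydroxyl lone pair on C2 should feed positive character there and ease the climb. It thought that the weak peroxide bond and the small ring would help as well. The forecaster held that a four-centre exchange should still be costly, and it guessed its barrier from that balance. For the geometry, the forecaster expected the breaking bond at C1 to be stretched but still held, and it expected the forming bond at C1 to be somewhat longer than that.

Now the height. The calculation gives a barrier of 56.8 kcal/mol in electronic energy at B3LYP-D3/TZVP in the gas phase (above the reactant as the data set optimised it on its own). On the height: the blind forecast of 42.0 kcal/mol for the barrier in electronic energy at B3LYP-D3/TZVP in the gas phase (above the reactant as the data set optimised it on its own) came out 14.8 kcal/mol too low. Between the two sides the calculation gives a reaction energy of -3.3 kcal/mol in electronic energy at B3LYP-D3/TZVP in the gas phase (between the molecules of the two sides, each as the data set optimised it on its own). For the way back it gives a reverse barrier of 60.1 kcal/mol in electronic energy at B3LYP-D3/TZVP in the gas phase (above the product as the data set optimised it on its own).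

Next the geometry of the four-atom ring. The calculated saddle point has lengths of 1.79 Å for C1-O6 and 2.23 Å for C2-O7 and 1.81 Å for C1-O7 and 2.27 Å for C2-O6 at the transition state. For the forming bond at C1: the forecast of 2.00 Å for C1-O6 came out 0.21 Å too long. For the breaking bond at C1: the forecast of 1.90 Å for C1-O7 came out 0.09 Å too long, which counts as a hit. Worth noting for myself how the two carbons differ: C2-O7 at the transition state, 2.23 Å, is longer than C1-O6, 1.79 Å, and C1-O7 at the transition state, 1.81 Å, is shorter than C2-O6, 2.27 Å.

How far has each bond come? Definitions before anything else: bond orders are Wiberg bond orders in the IAO basis and charges are IAO charges, at B3LYP-D3(BJ)/def2-SVP on the data set's geometries. For the two breaking bonds, C1-O7 stands at 59% of its change in bond order at the transition state, and C2-O6 stands at 81% of its change in bond order. For the two forming bonds, C1-O6 stands at 35% of its change in bond order, and C2-O7 stands at 22% of its change in bond order. Comparing a breaking with a forming bond at C2: at the transition state, C2-O6 is further along than C2-O7. The same comparison at C1: at the transition state, C1-O6 is less advanced than C1-O7. As an overall gauge, on average the four forming and breaking bonds stand at 50% of their change in bond order at the transition state, and the saddle point is central. The calculation also gives a synchronicity of 0.72 at the transition state.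

Where does the charge sit in the ring? The carbons carry 0.40 e on C1 at the transition state and 0.27 e on C2. The oxygens carry -0.52 e on O7 and -0.37 e on O6.

In short: a barrier of 56.8 kcal/mol in electronic energy at B3LYP-D3/TZVP in the gas phase (above the reactant as the data set optimised it on its own); C1-O6 at 1.79 Å and C2-O7 at 2.23 Å and C1-O7 at 1.81 Å and C2-O6 at 2.27 Å at the transition state.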